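Groups, read straight off the drawing of the step, `C/C(OC(C)(C)C)=[C:8]1/[CH2:4][C:3](=O)[O:7]1>>CC(OC(C)(C)C)=[C:8]=[O:7].O=[C:3]=[CH2:4]`: a methyl and a tert-butoxy group on the alkene carbon outside the ring next to C8, two hydrogens on C4, a carbonyl oxygen on C3. The step drawn here, read from left to right, is a [2+2] cycloreversion of a 4-alkylidene beta-lactone to two ketenes. The left side is one molecule, and its ring has four members, one of them an oxygen. Going round that ring, C8 is bonded to C4, C4 to C3, C3 to O7, and O7 back to C8. O7 carries nothing beyond its two ring neighbours. C8 has its double bond to the carbon bearing the methyl and tert-butoxy groups. The right side is two separate molecules. The one written `CC(OC(C)(C)C)=[C:8]=[O:7]` holds C8 and O7: C8 is double-bonded to O7 and also to the carbon with those two groups. The other, `O=[C:3]=[CH2:4]`, holds C3 and C4: C3 is double-bonded to C4 and to its carbonyl oxygen, and C4 is a methylene end. Two bonds are gone on the product side: C4-C8 breaks and C3-O7 breaks. C4-C3 rises to a double bond. O7-C8 rises to a double bond. Electronic energies in the gas phase are used throughout; one set of geometries, optimised at B3LYP-D3(BJ)/def2-SVP, serves both levels; by reaction energy is meant the difference between the separate, relaxed molecules of the two sides. From M06-2X/def2-TZVP to ωB97M-V/def2-TZVP this step's reaction energy goes from 34.9 kcal/mol to 36.0 kcal/mol, a shift of +1.1 kcal/mol. For this class (54 counted steps), the median shift is +1.3 kcal/mol and eight of ten fall between +0.9 kcal/mol and +2.4 kcal/mol; among those counted, this step lies inside that span. For a further step in this class, its reaction energy at M06-2X/def2-TZVP plus 1.3 kcal/mol stands for the one at ωB97M-V/def2-TZVP, usually to within 1.1 kcal/mol, that span's farthest reach from its median; the margin tells how well the one level can stand in for the other in this class, not how accurate either is. Worked on this step, 34.9 kcal/mol plus 1.3 kcal/mol makes 36.2 kcal/mol; at ωB97M-V/def2-TZVP the calculation gives 36.0 kcal/mol, 0.2 kcal/mol away, inside the margin.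

How often such an estimate holds was counted on some computed cases of the class; for further cases it may hold less often.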